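`COc1cccc([C@@H:7]([CH2:1][CH:8]=[CH2:2])[CH:6]=[CH2:5])c1`

The ring to keep in view sits at the saddle point: six reacting atoms, C5, C6, C7, C1, C8 and C2, in a chair. The step as drawn: `COc1cccc([C@@H:7]([CH2:1][CH:8]=[CH2:2])[CH:6]=[CH2:5])c1>>COc1cccc(/[CH:7]=[CH:6]\[CH2:5][CH2:2][CH:8]=[CH2:1])c1`.

Reading the left side: C7 carries the aryl ring with its methoxy group, a vinyl arm running through C6 to C5, and an allyl arm running through C1 and C8 to C2. The drawn double bonds are C6-C5 and C2-C8, and C1-C7 is the single bond that links the two arms. Going across the arrow, C2-C5 forms and C1-C7 breaks. C8-C1 and C7-C6 each rise to a double bond, while C2-C8 and C6-C5 each drop to a single bond. On the right, the aryl ring stands on C7, now doubly bonded to C6. The step drawn here, read from left to right, is a Cope rearrangement.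

The saddle point and the minima on both sides were optimised at B3LYP-D3(BJ)/def2-SVP; every other level here is a single point on those structures. Open questions: how high is the barrier at the level of the optimisation, how far does that number differ when the basis set changes, and how far when the functional changes? And what is the reaction energy at each level?

Note to self: unless the sentence names something else, read every energy as electronic energy at B3LYP-D3(BJ)/def2-SVP in the gas phase and every barrier as measured from the reactant at its lowest located minimum. The calculation gives a 31.3 kcal/mol barrier at B3LYP-D3(BJ)/def2-SVP in the gas phase, in electronic energy, above the reactant at its lowest located minimum. For the whole step there is a -4.6 kcal/mol reaction energy at B3LYP-D3(BJ)/def2-SVP in the gas phase, in electronic energy, between the reactant and the product, each at its lowest located minimum.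

Basis set next, with the functional kept. The single point at B3LYP-D3(BJ)/def2-TZVP comes out with a 31.7 kcal/mol barrier at B3LYP-D3(BJ)/def2-TZVP//B3LYP-D3(BJ)/def2-SVP in the gas phase, in electronic energy, above the reactant at its lowest located minimum. Reactant to product, the same single points yield a -3.8 kcal/mol reaction energy at B3LYP-D3(BJ)/def2-TZVP//B3LYP-D3(BJ)/def2-SVP in the gas phase, in electronic energy, between the reactant and the product, each at its lowest located minimum. In electronic energy in the gas phase, the change from B3LYP-D3(BJ)/def2-SVP to B3LYP-D3(BJ)/def2-TZVP//B3LYP-D3(BJ)/def2-SVP moves the barrier, counted from the reactant at its lowest located minimum, by 0.4 kcal/mol: the two values count as about the same.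

Now the functional, back on the original basis set. The single point at ωB97X-D/def2-SVP comes out with a 39.1 kcal/mol barrier at ωB97X-D/def2-SVP//B3LYP-D3(BJ)/def2-SVP in the gas phase, in electronic energy, above the reactant at its lowest located minimum. Reactant to product, this one yields a -3.7 kcal/mol reaction energy at ωB97X-D/def2-SVP//B3LYP-D3(BJ)/def2-SVP in the gas phase, in electronic energy, between the reactant and the product, each at its lowest located minimum. In electronic energy in the gas phase, the change from B3LYP-D3(BJ)/def2-SVP to ωB97X-D/def2-SVP//B3LYP-D3(BJ)/def2-SVP raises the barrier, counted from the reactant at its lowest located minimum, by 7.8 kcal/mol.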